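`CCCCCC[C:7]([C@@H]1COC(C)(C)N1C(=O)OC(C)(C)C)=[O:4].[IrH+:3]1<-2<-3<-4<-5(<-[NH2:1]CC[N:5]1S(=O)(=O)C)<-[c]1([c]2([c]3([c]5([c-]14C)C)C)C)C`

Our organic partner is a ketone: its carbonyl carbon C7, double-bonded to O4, is bound to a hexyl chain and to a ring carbon of a dimethyl oxazolidine, whose nitrogen carries a tert-butyl carbamate, and it meets an iridium hydride catalyst in this step: `CCCCCC[C:7]([C@@H]1COC(C)(C)N1C(=O)OC(C)(C)C)=[O:4].[IrH+:3]1<-2<-3<-4<-5(<-[NH2:1]CC[N:5]1S(=O)(=O)C)<-[c]1([c]2([c]3([c]5([c-]14C)C)C)C)C>>CCCCCC[C@@H:7]([C@@H]1COC(C)(C)N1C(=O)OC(C)(C)C)[OH:4].[Ir+:3]1<-2<-3<-4<-5(<-[c]6(C)[c-]5(C)[c]2(C)[c]4(C)[c]63C)[N:5](CC[NH:1]1)S(C)(=O)=O`. The step is the reduction of a carbonyl group by an iridium hydride and the amine bound beside it. In the starting complex Ir3 holds pentamethylcyclopentadienyl and a mesylated ethylenediamine. OrbMol v2 (a neural network potential) provided both geometries and energies. The charges drawn on the metal and on its ring cancel, and the complex is neutral. The remaining steps of the cycle were left out. As the drawing has it, C7-H3 and O4-H1 form while Ir3-H3 and N1-H1 break. At the start and at the end the two drawn molecules make up a single complex.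

The forecaster had the drawing, the kind of step, the method and a note on the starting form, and no number. The forecaster took the metal for a saturated hydride whose electron-rich ring donor pushed density into Ir3-H3 and made H3 a good hydride, while the mesyl group on N5 softened that push yet made the N1-H1 proton more acidic and the coming amido better stabilised. That suited a concerted outer-sphere step, it reasoned, with H1 hydrogen-bonded to O4 in the first minimum, then H3 passing to C7 while O4 pulled H1 from N1, all through a single ring. It judged that the hydride led and the proton lagged, leaving a saddle point that was mostly hydride transfer with O4 already firmly held to H1. The aliphatic ketone carbon looked less electrophilic than an aryl one (the forecaster's mistake, as conjugation usually makes an aryl ketone's carbon the less electrophilic), though the carbamate-bearing neighbour withdrew a little charge, and that neighbour's bulk cost some strain against the methylated ring; with a pre-bound start, the forecaster settled on a modest barrier. On the energy side it weighed a carbonyl pi bond and the iridium hydride against a strong carbon-hydrogen and oxygen-hydrogen pair, with an electron-poor amido left behind, repaid in part by donation from N1 into the metal and by any retained alcohol hydrogen bond, and it called the step slightly uphill. The forecaster judged that a near-neutral step pointed to a central to slightly late saddle point.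

OrbMol v2 imitates ωB97M-V/def2-TZVPD, and a small network trained at this level on like steps corrected its electronic energies. Zero-point energy is left out of the electronic energies, while a hydrogen moves in this step. Counting starts at the first minimum, with gas-phase electronic energy. The computation shows a barrier that comes to 19.8 kcal/mol. The barrier starts from one arrangement and conformer of the partners, and a lower one may exist. For the barrier the guess was 10.0 kcal/mol, 9.8 kcal/mol too low. The end lies 2.4 kcal/mol above the start. The guess of 3.0 kcal/mol for the end minus the start came out 0.6 kcal/mol too high.

Now for the path of the hydride. Ir3-H3 is 1.59 Å before the step and 1.88 Å in the transition structure. For Ir3-H3 in the transition structure the guess came to 1.75 Å, 0.13 Å too short. C7-H3 is 1.26 Å at the saddle and 1.09 Å after the step. For C7-H3 in the transition structure the forecast was 1.52 Å, 0.26 Å too long. The angle Ir3-H3-C7 is 155° at the saddle point. Then the proton. Before the step N1-H1 is 1.02 Å, at the saddle point 1.10 Å. O4-H1 is 0.98 Å after the step. The saddle-point length of O4-H1 is left out, as the method fixes it less well. O4-C7 is 1.22 Å before the step, 1.31 Å in the transition state and 1.42 Å after the step. Before the step Ir3-N1 is 2.15 Å, at the saddle point 2.11 Å, after the step 1.99 Å. Ir3-N5 goes from 2.12 Å before the step to 2.10 Å at the transition state and to 2.01 Å after the step. At the transition state the hydride lies nearer to carbon than to the metal but still bridges both, and the proton is on the move.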